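The step `C[CH2:5][OH:6].O=[C:1]=[NH:3]>>C[CH:5]=[O:6].O=[CH:1][NH2:3]` has to make C1-H5 and N3-H6 and to break C5-H5 and O6-H6. What changes in this step is this: a carbon-hydrogen bond forms, a hydrogen-nitrogen bond forms, a carbon-hydrogen bond breaks, a hydrogen-oxygen bond breaks, a carbon-oxygen single bond becomes a double bond and a carbon-nitrogen double bond becomes a single bond; the class of this step holds steps that start from two molecules, taken from a public data set and computed anew, that share one pattern of such changes with it. The class takes in which changing bonds share an atom and leaves out all else in a structure; in size the members go up to 8 non-hydrogen atoms.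

Which molecules meet here? One is ethanol, `CCO`, and the other is isocyanic acid, `N=C=O`.

What sits at the reacting atoms? C5 carries a methyl group, a second hydrogen beside H5, and O6, which bears H6 as its one hydrogen. C1 stands between two double bonds, one to N3 and one to an oxygen atom that has no label, and N3 bears one hydrogen beside its bond to C1.

Where does each hydrogen go? H5 passes from C5 to C1, and H6 passes from O6 to N3. The two atoms that take up hydrogen, C1 and N3, are bonded to each other, as are the two atoms that give it up, C5 and O6.

What becomes of the bonds between those pairs? C5-O6 rises to a double bond, and N3-C1 drops to a single bond.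

What shape do the reacting atoms take at the saddle point? There they form a ring of six atoms: C5, H5, C1, N3, H6 and O6.

What comes out? The products are acetaldehyde, `C[CH:5]=[O:6]`, with C5 now bearing one hydrogen beside its methyl group, and formamide, `[NH2:3][CH:1]=O`, with the former H5 on C1 and two hydrogens on N3.

On geometries from B3LYP-D3(BJ)/def2-SVP throughout: electronic energies in the gas phase, with barriers from the separated molecules. The barrier of this step: 27.9 kcal/mol at B3LYP-D3(BJ)/def2-SVP; 38.7 kcal/mol at ωB97M-V/def2-TZVP; the move, +10.8 kcal/mol. Over 31 steps of the class, computed alike, that change has a median of +10.7 kcal/mol; its middle eight tenths run from +9.0 kcal/mol to +11.2 kcal/mol: this step lies inside that span. What carries over to a next step computed alike is the barrier at B3LYP-D3(BJ)/def2-SVP plus the class's median, with an allowance of 1.7 kcal/mol, as an estimate of the barrier at ωB97M-V/def2-TZVP: it held in eight of ten or more of these steps. With nothing added this step's barriers at B3LYP-D3(BJ)/def2-SVP and at ωB97M-V/def2-TZVP lie 10.8 kcal/mol apart; with the median added the sum reads 38.6 kcal/mol and misses by 0.1 kcal/mol: within the allowance. The 31 steps counted include this step.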